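`[BH3-:8][NH3+:3].C1C[C:4](=[O:7])C1`

Question: from the drawn structures alone, how high is the barrier when an amine-borane hands two hydrogens to a four-membered cyclic ketone, and what does the transition state look like?

The forecaster's first thought was that both hydrogens would move in a single event. It pictured H8 leaving boron as a hydride for the carbonyl carbon C4. It pictured H3 leaving nitrogen as a proton for the carbonyl oxygen O7. The forecaster reasoned that the hydrogens on the formally negative boron should be hydridic. It reasoned that those on the formally positive nitrogen should be acidic, so that the two ends of the donor would suit the two ends of the carbonyl group. The forecaster thought that the carbonyl carbon of the small ring should accept a hydride more readily than that of an ordinary dialkyl ketone. It thought that the two alkyl arms on C4 would partly offset this.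

On the timing, the forecaster expected the hydride side to run ahead of the proton side, because negative charge gathering on oxygen would be what later pulls the proton off nitrogen. The new bond to carbon was therefore expected to be roughly midway in its making at the saddle point. The bond from nitrogen to its hydrogen was expected to be stretched only modestly. The forecaster judged the hydride part central and the proton part early, and it concluded that the transition state as a whole would be central. For the barrier, the forecaster argued that such two-handed transfers should not be very demanding. It reasoned that counting from the complex of the two molecules would add some binding to be overcome, and that the small ring would take a little off again.

Now to the structures and the calculation. As for names, partner A is `[BH3-:8][NH3+:3]`, which bears H8, H3, N3 and B8, and partner B is `[O:7]=[C:4]1CCC1`, which bears C4 and O7. As drawn, H8-C4 and H3-O7 form, while B8-H8 and H3-N3 break. The ketone becomes the alcohol `OC1CCC1`, and what remains of the donor is `BN`. In the calculation, the path runs in one stage.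

The geometry comes next, starting on the hydride side. The bond from boron to its hydrogen starts with B8-H8 at 1.23 Å at the reactant end of the path, and the optimised saddle point has B8-H8 at 1.35 Å at the transition state. The same structure shows H8-C4 at 1.40 Å. On this length, the forecast of 1.45 Å for H8-C4 was 0.05 Å too long, which counts as a hit. On the proton side, the starting complex has H3-N3 at 1.04 Å at the reactant end of the path. At the saddle point the calculation finds H3-N3 at 1.15 Å at the transition state, with H3-O7 at 1.35 Å. The forecast of 1.18 Å for H3-N3 was 0.03 Å too long, which counts as a hit.

How far have the four bonds come by then? A word on the scheme is needed here: the bond orders are of Wiberg's kind, in the IAO basis and the charges are IAO charges, at B3LYP-D3(BJ)/def2-SVP. On the hydride side, B8-H8 stands at 45% of its change in bond order at the transition state, and H8-C4 stands at 43% of its change in bond order. On the proton side, H3-N3 stands at 28% of its change in bond order, and H3-O7 stands at 28% of its change in bond order. Over the whole set, on average the four forming and breaking bonds stand at 36% of their change in bond order. The charge has also begun to move, since partner A has given up 0.23 e of charge at the transition state. Regarding the place of the saddle point on the path, the blind forecast that the transition state would be central does not hold: the saddle point is early.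

Energies remain. By convention, energies are given in electronic energy with zero-point energy at ωB97X-D/def2-TZVP//B3LYP-D3(BJ)/def2-SVP in the gas phase, unless something else is named, and a barrier is counted from the complex of the two partners. The step as a whole comes with a -11.5 kcal/mol reaction energy in electronic energy with zero-point energy between the minima at the two ends of the path at ωB97X-D/def2-TZVP//B3LYP-D3(BJ)/def2-SVP in the gas phase. The climb to the saddle point comes out as a barrier of 15.6 kcal/mol in electronic energy with zero-point energy above the complex of the two partners at ωB97X-D/def2-TZVP//B3LYP-D3(BJ)/def2-SVP in the gas phase. Against that number, the blind forecast of 22.0 kcal/mol for the barrier in electronic energy with zero-point energy above the complex of the two partners at ωB97X-D/def2-TZVP//B3LYP-D3(BJ)/def2-SVP in the gas phase was 6.4 kcal/mol too high.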